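As drawn in `O=C(C(F)(F)F)/[CH:7]=[CH:6]/[CH2:4][N:1]=[N+:9]=[N-:2]>>O=C(C(F)(F)F)[C@@H:7]([N:2]=[N+:9]=[N-:1])[CH:6]=[CH2:4]`, the alkene carbon C7 carries a trifluoroacetyl group, a ketone carbonyl joined to a trifluoromethyl group, and the alkene carbon C6 carries the methylene carbon C4, which holds the azide group through N1. As drawn, from left to right, this step is a [3,3]-sigmatropic shift of an allylic azide (Winstein rearrangement). The reactant is an open-chain ketone with a trans double bond between C6 and C7, and its chain ends in the azide group. In it N1 is the azide nitrogen bound to carbon, N9 is the formally positive nitrogen in the middle of the azide group, and N2 is the terminal, formally negative nitrogen. The product is an isomer of the reactant: a ketone whose C7 is a stereocentre carrying a hydrogen atom, the carbonyl group, the azide group and a vinyl group made up of C6 and C4. On the product side N2-C7 is the new bond, and N2 is the azide nitrogen bound to carbon. N1-C4 is gone, and N1 is the terminal, formally negative nitrogen. C4-C6 rises to a double bond, and C6-C7 drops to a single bond. C4 is the methylene end of the vinyl group.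

Electronic energies in the gas phase are used throughout; only the level of the energy changes: the geometries are those of B3LYP-D3(BJ)/def2-SVP; reaction energies are differences between the reactant and the product, each at its lowest located minimum. From M06-2X/def2-TZVP to ωB97M-V/def2-TZVP this step's reaction energy goes from 6.6 kcal/mol to 6.1 kcal/mol: the reaction energy shifts by -0.5 kcal/mol. Among the 108 steps counted for this class, the shift has a median of -0.7 kcal/mol, eight of ten from -1.0 kcal/mol to -0.1 kcal/mol; this step is among those counted and lies inside that span. As to a further step of the class, the class's rule gives its reaction energy at ωB97M-V/def2-TZVP as the one at M06-2X/def2-TZVP less 0.7 kcal/mol, usually to within 0.6 kcal/mol, as far as that span reaches from the median; the margin is on the shift between the two levels alone, not on how accurate either level is. Worked on this step, 6.6 kcal/mol less 0.7 kcal/mol makes 5.9 kcal/mol; at ωB97M-V/def2-TZVP the calculation gives 6.1 kcal/mol, 0.2 kcal/mol away, inside the margin.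

How often such an estimate holds was counted on some computed cases of the class; for further cases it may hold less often.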